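The ring of atoms in which the bonds change is assembled from the two molecules on the left of this reaction: `Br[C:9]([CH:3]=[CH2:7])=[CH2:5].FC(F)(F)[CH:1]=[O:4]>>FC(F)(F)[C@@H:1]1[CH2:5][C:9](Br)=[CH:3][CH2:7][O:4]1`. As drawn, from left to right, this step is a hetero-Diels-Alder reaction of a diene with a heterodienophile. The diene `[CH2:7]=[CH:3][C:9](=[CH2:5])Br` is an open chain of four carbons, running C5, C9, C3, C7, with a methylene end at C5 and another at C7. A bromine atom is bonded to C9, one of the two inner carbons of that chain. The heterodienophile `[O:4]=[CH:1]C(F)(F)F` is an aldehyde: its carbonyl carbon is C1, its carbonyl oxygen is O4, and C1 bears a trifluoromethyl group and one hydrogen. The right side holds a single molecule, `FC(F)(F)[C@@H:1]1[CH2:5][C:9](Br)=[CH:3][CH2:7][O:4]1`, a ring of six atoms made up of five carbons and one oxygen. Two bonds are new on that side. C5-C1 forms between a methylene end of the diene and the carbonyl carbon. C7-O4 forms between the other methylene end and the carbonyl oxygen. The double bonds of the left side are gone: C5-C9 drops to a single bond, C3-C7 drops to a single bond, and C1-O4 drops to a single bond. C9-C3 rises to a double bond. C1 is a stereocentre in the product, drawn in one configuration. Geometries, harmonic frequencies and energies are all computed at B3LYP-D3(BJ)/def2-SVP in the gas phase; in this class two molecules become one; the two reaction energies told here are taken between the separate, relaxed molecules of the two sides, as the product side's energy less the reactant side's; free energies are for ideal gases at 298.15 K, each species at 1 atm. The electronic reaction energy of this step, -36.6 kcal/mol, becomes -17.3 kcal/mol in free energy: the correction amounts to +19.3 kcal/mol. Two molecules end as one, so free motion has turned into vibration: the entropy term alone comes to +15.2 kcal/mol; the rest of the correction, +4.1 kcal/mol, is zero-point energy and thermal enthalpy. Over all 22,021 computed steps in which two molecules become one, whatever their class, none larger than 28 non-hydrogen atoms, around a median of +18.1 kcal/mol, four in five of the corrections lie from +16.1 kcal/mol to +19.7 kcal/mol; where no class is known, add 18.1 kcal/mol to the electronic reaction energy and keep a margin of 2.0 kcal/mol. That margin comes from the classes counted, most of them cycloadditions, and does not hold for every class: many steps that join two molecules add only about 15 kcal/mol. +18.7 kcal/mol is the median correction of 648 counted steps of this one class; four in five of them lie from +17.1 kcal/mol to +19.4 kcal/mol; this step lies inside that range. With the class known, add 18.7 kcal/mol to a further step's electronic reaction energy to get the one in free energy, with a margin of 1.6 kcal/mol, as far as that range reaches from the median; the two margins come from how far the corrections scatter; the error of the level itself is in neither. The coarser rule, worked on this step, gives -18.5 kcal/mol where the calculation has -17.3 kcal/mol: 1.2 kcal/mol apart, inside the coarser rule's margin of 2.0 kcal/mol. Worked with the class's median, -36.6 kcal/mol plus 18.7 kcal/mol comes to -17.9 kcal/mol, 0.6 kcal/mol from the computed -17.3 kcal/mol, inside the class's margin of 1.6 kcal/mol; of the two the class's rule lands nearer.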